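In `C[CH:6](C)[N:5](O)[CH:3]=[O:1]>>C[CH:6](C)[O:1]/[CH:3]=[N:5]/O`, C6-O1 forms and C6-N5 breaks, both at the carbon of the isopropyl group. The bonds that change in this step: a carbon-oxygen bond forms, a carbon-nitrogen bond breaks, a carbon-nitrogen single bond becomes a double bond and a carbon-oxygen double bond becomes a single bond; the members of its class, steps that start from one molecule, drawn from two public data sets and recomputed here, share this pattern. For the class it counts which bonds change and which of them share an atom, nothing else in the molecule; no member has more than 10 non-hydrogen atoms. The reactant is a neutral, open-chain formamide in which N5 carries three groups: the formyl carbon C3, a hydroxyl group and the isopropyl carbon C6. C3 bears one hydrogen besides N5 and its doubly bonded oxygen O1, and O1 has no other neighbour. C6 bears two methyl groups and one hydrogen, and N5 is its sole bond to a heteroatom. Read along the bonds, the reacting atoms make a chain, C6, N5, C3, O1, whose two ends are the atoms of the bond to be made. At the saddle point C6, N5, C3 and O1 form a ring of four atoms. In the same step N5-C3 rises to a double bond and C3-O1 drops to a single bond. New in the product are the C6-O1 bond and the N5-C3 double bond: O1 now bears C3 and the isopropyl carbon, C3 bears O1, one hydrogen and the doubly bonded N5, and N5 bears C3 and the hydroxyl group, drawn with its oxygen opposite O1 across the double bond. One level throughout, B3LYP-D3(BJ)/def2-SVP, geometries and harmonic frequencies included; 298.15 K, an ideal gas at 1 atm; in this class one molecule passes through the saddle point; each barrier is taken from the minimum at the reactant end of the path. Three terms lead from the electronic barrier to the free energy of activation: zero-point energy, thermal enthalpy, and minus the temperature times the entropy, each as a change. This step has an electronic barrier of 64.0 kcal/mol; in free energy it stands at 60.9 kcal/mol: a correction of -3.1 kcal/mol. The entropy term alone comes to -0.5 kcal/mol: a single molecule keeps its translation and nearly all its rotation on the way to the saddle point. 111 steps of the class are counted: their median correction is -2.3 kcal/mol, and four of five run from -3.1 kcal/mol to -1.1 kcal/mol; this step's correction lies at the lower end of that range. With 2.3 kcal/mol taken off, the electronic barrier met the barrier in free energy within 1.2 kcal/mol in at least four of five counted steps; the same serves for a further step of the class. 64.0 kcal/mol less 2.3 kcal/mol leaves 61.7 kcal/mol; computed: 60.9 kcal/mol; the gap, 0.8 kcal/mol, lies inside the margin.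

How often such an estimate holds was counted on some computed cases of the class; for further cases it may hold less often.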